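Bonds to make in `COC(=O)[CH:7]=[N+:9]=[N-:8].FC(F)(F)[C:4]#[CH:5]>>COC(=O)[C@@H:7]1[N:9]=[N:8][CH:5]=[C:4]1C(F)(F)F`: C7-C4 and N8-C5. Bonds to break outright: none. Two drawn bonds lose order: C7-N9 drops to a single bond and C4-C5 drops to a double bond. N9-N8 is drawn double on both sides of the arrow, so the drawing alone says nothing on it.

Now the partners, one at a time. The diazo compound `COC(=O)[CH:7]=[N+:9]=[N-:8]` is a methyl ester. C7 carries one hydrogen and the ester group and is double-bonded to N9, which bears the formal plus charge. N9 is double-bonded to the terminal N8, which bears the formal minus charge. The alkyne `[CH:5]#[C:4]C(F)(F)F` has the trifluoromethyl group on C4 and a hydrogen on C5, joined by the triple bond. Read C7, N9 and N8 as a chain of three atoms with C7 and N8 as its ends: the two alkyne carbons have to bridge those ends.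

Which end goes to which carbon? As drawn, C7 goes to C4 and N8 goes to C5, which puts the carbon with the ester group beside the carbon with the trifluoromethyl group. Walk around the product `COC(=O)[C@@H:7]1[N:9]=[N:8][CH:5]=[C:4]1C(F)(F)F`: C7 to N9 to N8 to C5 to C4 and back to C7, a five-membered ring. Both nitrogens stay in that ring, joined by a double bond, and the formal charges are gone. C7 now has four single bonds and is a stereocentre as drawn. Neighbour count as a check: C7 goes from three to four, C4 from two to three, C5 from two to three, N8 from one to two, and N9 stays at two.

At the saddle point the ester carbonyl group is s-cis to the reacting C7-N9 double bond, and the reacting atoms form a ring of five atoms. How high is it?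

Energies are electronic, at B3LYP-D3(BJ)/def2-SVP; the barrier is counted from the complex of the two partners; each number in a solvent rests on single points at the gas-phase geometries and is set against the gas phase; 0.5 kcal/mol or less counts as about the same. The calculation gives the step a barrier of 16.6 kcal/mol in the gas phase. In the conductor-like model acetonitrile raises the barrier by 0.5 kcal/mol and toluene raises it by 0.3 kcal/mol: both count as about the same as in the gas phase. C7 keeps its ester group throughout the step, and C4 keeps its trifluoromethyl group. In SMD acetonitrile raises the barrier by 0.2 kcal/mol and toluene raises it by 0.2 kcal/mol: both count as about the same as in the gas phase. Which of the two continuum models is used, the conductor-like one or SMD, moves the barrier by no more than 0.5 kcal/mol for either solvent. Charges are IAO charges. The labelled atoms are C7, N9 and N8 of the diazo compound and C4 and C5 of the alkyne; at them C7-C4 and N8-C5 form, C7-N9 drops to a single bond, C4-C5 drops to a double bond, and N9-N8 is drawn double on both sides. The labelled atoms bear 0.15 e less charge, whatever its sign, at the transition state than at the reactant end of the path. In every 100 steps computed alike whose labelled atoms bear over 0.10 e less charge, signs aside, at the transition state, acetonitrile in the conductor-like model lowers the barrier in 31, raises it in 31 and leaves it about the same in 38: this step belongs to the 38 with about the same barrier; in SMD acetonitrile leaves this step's barrier about the same.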